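On the left of `C[C@@:1]1(C(F)F)[CH2:4][O:8][C:7]1=O>>C[C:1](C(F)F)=[C:7]=O.[CH2:4]=[O:8]`, C1 carries a methyl group and a difluoromethyl group, and the two fluorine atoms sit on the carbon attached to C1. As drawn, from left to right, this step is a [2+2] cycloreversion of a beta-lactone to a ketene and a carbonyl compound. The left side is one molecule, a four-membered lactone with a single stereocentre, C1, a quaternary carbon attached to the carbonyl carbon C7. C4 is a methylene group, bonded to C1 on one side and to the ring oxygen O8 on the other, and O8 is bonded in turn to C7. The step breaks two ring bonds, C1-C4 and O8-C7, and the right side holds two molecules. Every bond on the right joins atoms already bonded on the left. The first molecule is the ketene, which contains C1 and C7: C1-C7 rises to a double bond, and C1 is a stereocentre no longer. The second is formaldehyde, built from C4 and O8, in which C4-O8 rises to a double bond. A reaction energy here is the product side's energy less the reactant side's, taken between the separate, relaxed molecules of the two sides; throughout this class one molecule becomes two; the level is B3LYP-D3(BJ)/def2-SVP in the gas phase, for geometries and harmonic frequencies too. In electronic energy the reaction energy is 38.6 kcal/mol, with zero-point energy 33.2 kcal/mol: this step's correction comes to -5.4 kcal/mol. Every vibration keeps some energy even at absolute zero, its zero-point energy; one molecule ends as two, so some vibrations have turned into free motion, and the product side holds less zero-point energy. Over all 8,144 computed steps in which one molecule becomes two, whatever their class, none larger than 24 non-hydrogen atoms, the middle one of the corrections is -3.8 kcal/mol; four in five stay between -5.0 kcal/mol and -2.4 kcal/mol; for a step whose class is not counted, that gives: electronic reaction energy less 3.8 kcal/mol, margin 1.4 kcal/mol. Among 167 counted steps of this class the median correction is -5.1 kcal/mol; -5.8 kcal/mol to -4.6 kcal/mol holds four in five; this step's own correction lies inside that range. To estimate the reaction energy with zero-point energy of a further step of this class, take 5.1 kcal/mol off its electronic reaction energy and allow 0.7 kcal/mol (how far that range reaches from its median); neither margin says how accurate a reaction energy is at this level: each measures the spread of the correction. For this step the coarser estimate is 34.8 kcal/mol, the computed value 33.2 kcal/mol: 1.6 kcal/mol away, outside the coarser rule's margin of 1.4 kcal/mol. By the class's rule the estimate is 38.6 kcal/mol less 5.1 kcal/mol, or 33.5 kcal/mol: a gap of 0.3 kcal/mol to the computed 33.2 kcal/mol, inside that rule's margin of 0.7 kcal/mol; on this step the class's rule is the closer of the two.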